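`Fc1cccc([C@H:6]([O:4][CH:2]=[CH2:8])[CH:7]=[CH2:3])c1`

Notes to self on the vinyl ether rearrangement. Start with the ring of atoms in which the bonds change: O4, C2, C8, C3, C7, C6. In the reactant `Fc1cccc([C@H:6]([O:4][CH:2]=[CH2:8])[CH:7]=[CH2:3])c1` these six atoms make an open chain. O4 links the vinyl group (C2, C8) to the benzylic carbon C6. C6 also carries the second vinyl group (C7, C3) and the fluorophenyl ring. The two methylene ends, C8 and C3, are the ends of that chain.

Reading reactant against product `Fc1cccc(/[CH:6]=[CH:7]\[CH2:3][CH2:8][CH:2]=[O:4])c1`: C8-C3 forms and O4-C6 breaks. C2-O4 rises to a double bond, which gives the aldehyde. C6-C7 rises to a double bond next to the aryl ring. C8-C2 drops to a single bond and C7-C3 drops to a single bond. One bond forms, one breaks, four change order, all in the same step. At the saddle point the reacting atoms form a ring of six atoms, and the optimised shape is a boat. The fluorine stays on the aryl ring and takes no part in the bond changes.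

The saddle point and the minima on both sides were optimised at B3LYP-D3(BJ)/def2-SVP; every other level is a single point on those structures. Questions to carry along: how high is the barrier at the geometry's own level? What does each other level give for it, and for the reaction energy?

Convention for what comes next: unless something else is named, an energy here is an electronic energy at B3LYP-D3(BJ)/def2-SVP in the gas phase, and a barrier is counted from the reactant at its lowest located minimum. At the geometry's own level the step has a 29.1 kcal/mol barrier in electronic energy above the reactant at its lowest located minimum at B3LYP-D3(BJ)/def2-SVP in the gas phase. Across to the aldehyde there is a reaction energy in electronic energy between the separate, relaxed molecules of the two sides at B3LYP-D3(BJ)/def2-SVP in the gas phase that comes to -20.1 kcal/mol.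

Now the other levels by name, those with the small basis set in front. With the second hybrid the computed result is a 32.8 kcal/mol barrier in electronic energy above the reactant at its lowest located minimum at PBE0-D3(BJ)/def2-SVP//B3LYP-D3(BJ)/def2-SVP in the gas phase. As a shift, in electronic energy in the gas phase, the change from B3LYP-D3(BJ)/def2-SVP to PBE0-D3(BJ)/def2-SVP//B3LYP-D3(BJ)/def2-SVP raises the barrier, counted from the reactant at its lowest located minimum, by 3.7 kcal/mol. Its single points also give a reaction energy in electronic energy between the separate, relaxed molecules of the two sides at PBE0-D3(BJ)/def2-SVP//B3LYP-D3(BJ)/def2-SVP in the gas phase that comes to -21.5 kcal/mol.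

Next comes the range-separated one, with a 37.3 kcal/mol barrier in electronic energy above the reactant at its lowest located minimum at ωB97X-D/def2-SVP//B3LYP-D3(BJ)/def2-SVP in the gas phase. Against the geometry's own level, in electronic energy in the gas phase, the change from B3LYP-D3(BJ)/def2-SVP to ωB97X-D/def2-SVP//B3LYP-D3(BJ)/def2-SVP raises the barrier, counted from the reactant at its lowest located minimum, by 8.2 kcal/mol. For the two sides I note a reaction energy in electronic energy between the separate, relaxed molecules of the two sides at ωB97X-D/def2-SVP//B3LYP-D3(BJ)/def2-SVP in the gas phase that comes to -21.0 kcal/mol.

The remaining level differs in basis set as well, and it yields a 37.9 kcal/mol barrier in electronic energy above the reactant at its lowest located minimum at M06-2X/def2-TZVP//B3LYP-D3(BJ)/def2-SVP in the gas phase. For the shift, in electronic energy in the gas phase, the change from B3LYP-D3(BJ)/def2-SVP to M06-2X/def2-TZVP//B3LYP-D3(BJ)/def2-SVP raises the barrier, counted from the reactant at its lowest located minimum, by 8.8 kcal/mol. The entry that closes these notes is a reaction energy in electronic energy between the separate, relaxed molecules of the two sides at M06-2X/def2-TZVP//B3LYP-D3(BJ)/def2-SVP in the gas phase that comes to -16.1 kcal/mol.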